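`COc1cc[c:6](-[c:3]2[n:9][o:7][c:4](=O)[o:5]2)cc1>>COc1cc[c:6]([N:9]=[C:3]=[O:5])cc1.O=[C:4]=[O:7]`

`O=[c:4]1[o:7][n:9][c:3](-[c:6]2c(F)c(F)c(F)c(F)c2F)[o:5]1>>O=[C:4]=[O:7].Fc1c(F)c(F)[c:6]([N:9]=[C:3]=[O:5])c(F)c1F`

Read from left to right, both reactions drawn here are of one class: each is a loss of carbon dioxide from a dioxazolone to an isocyanate (the Lossen type).

Both reactions start from a five-membered dioxazolone ring. Its atoms carry the same labels in the two members: C3 is doubly bonded to N9, N9 is joined to O7, O7 to C4, C4 to O5, and O5 back to C3. C4 also bears a carbonyl oxygen outside the ring, and C3 bears an aryl group through C6, the ring carbon of that group. One bond forms and three break, alike in both members: C6-N9 forms, while C6-C3, N9-O7 and C4-O5 break. C3-O5 rises to a double bond, and so does O7-C4. The products are an aryl isocyanate, in which N9 carries C6 and is doubly bonded to C3, which is doubly bonded to O5, and carbon dioxide, made up of C4, O7 and the carbonyl oxygen.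

One group is changed: the aryl group on C3. The 4-methoxyphenyl member has a phenyl ring with a methoxy group para to C6. The pentafluorophenyl member has a phenyl ring with fluorine on each of the other five ring carbons, two of these next to C6. C6 is itself a reacting atom, losing its bond to C3 and gaining one to N9. The ring carbons that bear the methoxy group or the fluorines take part in none of the drawn bond changes.

A gap is called only where it is larger than 1.0 kcal/mol; the level and the medium stay the same throughout: B3LYP-D3(BJ)/def2-SVP, in the gas phase; no structure is optimised anew for the other kind of energy: geometries and harmonic frequencies are those of B3LYP-D3(BJ)/def2-SVP; a barrier means, for both members, the height above the reactant at its lowest located minimum; the zero-point-corrected energy is the electronic energy plus the zero-point energy of the harmonic vibrations. The barriers in electronic energy are 41.5 kcal/mol for the 4-methoxyphenyl member and 37.5 kcal/mol for the pentafluorophenyl member; the pentafluorophenyl member's is the lower by 4.0 kcal/mol. The 4-methoxyphenyl member comes to a barrier of 38.3 kcal/mol in the zero-point-corrected energy, the pentafluorophenyl member to one of 34.6 kcal/mol: the pentafluorophenyl member has the lower one, by 3.7 kcal/mol. Between electronic energy and the zero-point-corrected energy the two barriers move by -3.2 kcal/mol (the 4-methoxyphenyl member) and -2.9 kcal/mol (the pentafluorophenyl member): the gap (the pentafluorophenyl member's barrier less the 4-methoxyphenyl member's) goes from -4.0 kcal/mol to -3.7 kcal/mol and so moves by 0.3 kcal/mol. For the 269 pairs counted in this class, which 190 reactions make up, the sizes of the moves have these medians: 3.2 kcal/mol for a barrier, 0.1 kcal/mol for a gap; for eight of ten gaps the move is 0.1 kcal/mol or less; counted over the 63 pairs whose gap is called in electronic energy: the same order in the zero-point-corrected energy in 55, the other order in none, too close to call in 8; the count holds this pair too. When a further pair of the class is taken up, the gap in electronic energy stands for the gap in the zero-point-corrected energy, give or take 0.1 kcal/mol in eight cases of ten; the barriers themselves move at least twice as far: 3.2 kcal/mol in the median against 0.1 kcal/mol; these numbers are on the change of the kind of energy alone, not on how true the harmonic treatment is. Here the gap moves by 0.3 kcal/mol and so lies beyond the 0.1 kcal/mol that eight of ten keep; the pair's order holds: the pentafluorophenyl member has the lower barrier in electronic energy and in the zero-point-corrected energy.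

How often such an estimate holds was counted on some computed cases of the class; for further cases it may hold less often.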